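In the reaction `CC[C@@:4]1(c2ccc(Br)cc2)[CH2:6][C:5](=O)[O:8]1>>CC[C:4](c1ccc(Br)cc1)=[CH2:6].O=[C:5]=[O:8]`, C4 carries an ethyl group and a para-bromophenyl group, and its ring neighbour C6 is a methylene carbon with two hydrogens. The step drawn here, read from left to right, is a loss of carbon dioxide from a beta-lactone ([2+2] cycloreversion to an alkene). The left side is one molecule, the lactone `CC[C@@:4]1(c2ccc(Br)cc2)[CH2:6][C:5](=O)[O:8]1`, whose four-membered ring consists of C4, C6, C5 and O8. C5 is the carbonyl carbon of the lactone; beyond its ring bonds to C6 and O8, it carries a doubly bonded oxygen that has no label. O8 is the ring oxygen, bonded to C4 and C5. C4 is a stereocentre as drawn. The right side is two molecules: the alkene `CC[C:4](c1ccc(Br)cc1)=[CH2:6]` and carbon dioxide `O=[C:5]=[O:8]`. The alkene holds C4 and C6, with the ethyl group and the para-bromophenyl group on C4 and a methylene end at C6; C4 bears no stereo mark there. Carbon dioxide holds C5, O8 and the unlabelled oxygen. C6-C5 breaks, and C4-O8 breaks. C6-C4 rises to a double bond, and O8-C5 rises to a double bond. The product side has no bond between atoms that were unbonded in the lactone. All energies are electronic energies in the gas phase; one set of geometries, optimised at B3LYP-D3(BJ)/def2-SVP, serves both levels; by reaction energy is meant the difference between the separate, relaxed molecules of the two sides. At M06-2X/def2-TZVP this step's reaction energy is -8.3 kcal/mol; at ωB97M-V/def2-TZVP it is -6.3 kcal/mol: the reaction energy shifts by +2.0 kcal/mol. Among the 172 steps counted for this class, shifts run from +1.2 kcal/mol to +2.3 kcal/mol in eight cases of ten, with a median of +1.9 kcal/mol; this step is among those counted and lies inside that span. As to a further step of the class, add 1.9 kcal/mol to the value at M06-2X/def2-TZVP, and the result estimates its reaction energy at ωB97M-V/def2-TZVP, allowing 0.7 kcal/mol (how far the span above reaches from its median); such a margin covers the move from one level to the other and says nothing of the error left at the second. Applied to this step, the rule turns -8.3 kcal/mol into -6.4 kcal/mol (plus 1.9 kcal/mol), where ωB97M-V/def2-TZVP gives -6.3 kcal/mol; 0.1 kcal/mol apart, inside the margin.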